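Which bonds have to be made and broken in `CC(C)(C)[CH:9]=[N+:1]=[N-:4].c1coc([C:3]#[CH:2])n1>>CC(C)(C)[C@H:9]1[N:1]=[N:4][CH:2]=[C:3]1c1ncco1`? Two bonds form, C9-C3 and N4-C2. C9-N1 drops to a single bond, and C3-C2, a triple bond on the left, is a double bond on the right. Can you find a bond that breaks outright? You cannot: the atoms of these two stay joined. Now count the ring in the product: C9, N1, N4, C2 and C3 make a five-membered ring, with the tert-butyl group on C9 and the oxazole ring on C3.

As drawn, from left to right, this step is a 1,3-dipolar cycloaddition of a diazo compound to an alkyne.

The saddle point of this step and the minima on both sides were optimised at B3LYP-D3(BJ)/def2-SVP, and the other levels you will meet are single points on those geometries. So what is open? How high is the barrier at each level, and how far does the number differ from one level to another? And what does each level give for the reaction energy?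

Here the level is B3LYP-D3(BJ)/def2-SVP in the gas phase, energies are told in electronic energy and a barrier is measured from the separated molecules, save where something else is named.

How high is the barrier, then? The calculation finds a 6.6 kcal/mol barrier at B3LYP-D3(BJ)/def2-SVP in the gas phase, in electronic energy, above the separated molecules. The first of the single points offers a 9.6 kcal/mol barrier at B3LYP-D3(BJ)/def2-TZVP//B3LYP-D3(BJ)/def2-SVP in the gas phase, in electronic energy, above the separated molecules. The second brings a 5.8 kcal/mol barrier at PBE0-D3(BJ)/def2-SVP//B3LYP-D3(BJ)/def2-SVP in the gas phase, in electronic energy, above the separated molecules. The third yields a 7.9 kcal/mol barrier at M06-2X/6-31G(d)//B3LYP-D3(BJ)/def2-SVP in the gas phase, in electronic energy, above the separated molecules. The fourth has an 11.4 kcal/mol barrier at M06-2X/def2-TZVP//B3LYP-D3(BJ)/def2-SVP in the gas phase, in electronic energy, above the separated molecules.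

Now look at the two ends of the step. What separates them? The optimised minima themselves come with a reaction energy of -61.0 kcal/mol at B3LYP-D3(BJ)/def2-SVP in the gas phase, in electronic energy, between the separate, relaxed molecules of the two sides. The first single point returns a reaction energy of -54.4 kcal/mol at B3LYP-D3(BJ)/def2-TZVP//B3LYP-D3(BJ)/def2-SVP in the gas phase, in electronic energy, between the separate, relaxed molecules of the two sides. The second brings a reaction energy of -69.9 kcal/mol at PBE0-D3(BJ)/def2-SVP//B3LYP-D3(BJ)/def2-SVP in the gas phase, in electronic energy, between the separate, relaxed molecules of the two sides. The third yields a reaction energy of -65.4 kcal/mol at M06-2X/6-31G(d)//B3LYP-D3(BJ)/def2-SVP in the gas phase, in electronic energy, between the separate, relaxed molecules of the two sides. The fourth has a reaction energy of -57.0 kcal/mol at M06-2X/def2-TZVP//B3LYP-D3(BJ)/def2-SVP in the gas phase, in electronic energy, between the separate, relaxed molecules of the two sides.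

Now set each barrier beside the one at the level of the geometry, and keep the same order. What does the first single point change? In electronic energy in the gas phase, the change from B3LYP-D3(BJ)/def2-SVP to B3LYP-D3(BJ)/def2-TZVP//B3LYP-D3(BJ)/def2-SVP raises the barrier, counted from the separated molecules, by 3.0 kcal/mol. And the second? In electronic energy in the gas phase, the change from B3LYP-D3(BJ)/def2-SVP to PBE0-D3(BJ)/def2-SVP//B3LYP-D3(BJ)/def2-SVP moves the barrier, counted from the separated molecules, by 0.8 kcal/mol: the two values count as about the same. What about the third? In electronic energy in the gas phase, the change from B3LYP-D3(BJ)/def2-SVP to M06-2X/6-31G(d)//B3LYP-D3(BJ)/def2-SVP raises the barrier, counted from the separated molecules, by 1.3 kcal/mol. And the fourth? In electronic energy in the gas phase, the change from B3LYP-D3(BJ)/def2-SVP to M06-2X/def2-TZVP//B3LYP-D3(BJ)/def2-SVP raises the barrier, counted from the separated molecules, by 4.8 kcal/mol.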